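The azide `C[Si](C)(C)[N:1]=[N+:5]=[N-:7]` carries a trimethylsilyl group on N1, with N5 in the middle of the nitrogen chain and N7 at its free end. The alkyne `[CH:3]#[C:9]COC(F)(F)F` has a hydrogen on C3, and C9 bears a methylene group that leads through an oxygen atom to a trifluoromethyl group. The step as drawn is `C[Si](C)(C)[N:1]=[N+:5]=[N-:7].FC(F)(F)OC[C:9]#[CH:3]>>C[Si](C)(C)[n:1]1[n:5][n:7][cH:3][c:9]1COC(F)(F)F`. Two bonds form, N1-C9 and N7-C3. The product is a five-membered ring of N1, N5, N7, C3 and C9, so the silyl group and the methylene arm stand on neighbouring ring atoms. The step drawn here, read from left to right, is a 1,3-dipolar cycloaddition of an azide to an alkyne.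

From these structures the forecaster reasoned that both new bonds would close in one concerted step. The forecaster thought that bending the azide and distorting the alkyne would cost energy. The silyl group should press against the arm on C9 and raise the barrier slightly. The forecaster expected the oxygen and the trifluoromethyl group to polarise the alkyne only slightly. A monosubstituted terminal alkyne should remain a poor partner for an azide. The forecaster expected the reaction to run downhill because a triple bond and two cumulated nitrogen double bonds would give way to a five-membered ring. The silyl group on nitrogen should alter that energy only slightly.

Unless something else is named, an energy here is an electronic energy at ωB97M-V/def2-TZVP on geometries from B3LYP-D3(BJ)/def2-SVP in the gas phase and a barrier is counted from the separated molecules. At the saddle point the reacting atoms form a ring of five atoms. For this structure the calculation finds an 18.6 kcal/mol barrier at ωB97M-V/def2-TZVP//B3LYP-D3(BJ)/def2-SVP in the gas phase, in electronic energy, above the separated molecules. On the height of the climb, the blind forecast of 26.0 kcal/mol for the barrier in electronic energy above the separated molecules at ωB97M-V/def2-TZVP//B3LYP-D3(BJ)/def2-SVP in the gas phase was 7.4 kcal/mol too high.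

The path also has a minimum of its own at the reactant end, the complex of the two partners. From that minimum the climb comes to a 24.5 kcal/mol barrier at ωB97M-V/def2-TZVP//B3LYP-D3(BJ)/def2-SVP in the gas phase, in electronic energy, above the complex of the two partners. The distance between the two starting points can also be read at the level of the geometries. Counted from the complex of the two partners the barrier in electronic energy at B3LYP-D3(BJ)/def2-SVP in the gas phase is 8.7 kcal/mol higher than counted from the separated molecules. One caution: in a basis of this size each partner borrows the other's basis functions once the two are close, which lowers the complex and the transition state by a few kcal/mol against the separated molecules (basis-set superposition). The next question concerns the level of theory, with the structures left as they are.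

Level after level on the same structures (the saddle point and the minima on both sides, from B3LYP-D3(BJ)/def2-SVP), the barrier in electronic energy above the separated molecules in the gas phase reads 11.6 kcal/mol at B3LYP-D3(BJ)/def2-SVP, 10.4 kcal/mol at B3LYP-D3(BJ)/6-31G(d), 21.4 kcal/mol at M06-2X/def2-TZVP, 11.8 kcal/mol at PBE0-D3(BJ)/def2-SVP and 18.6 kcal/mol at ωB97M-V/def2-TZVP. Each of the other levels can then be set against the level of the geometries. In the first comparison, in electronic energy in the gas phase, the change from B3LYP-D3(BJ)/def2-SVP to B3LYP-D3(BJ)/6-31G(d)//B3LYP-D3(BJ)/def2-SVP lowers the barrier, counted from the separated molecules, by 1.2 kcal/mol. In the second, in electronic energy in the gas phase, the change from B3LYP-D3(BJ)/def2-SVP to M06-2X/def2-TZVP//B3LYP-D3(BJ)/def2-SVP raises the barrier, counted from the separated molecules, by 9.8 kcal/mol. In the third, in electronic energy in the gas phase, the change from B3LYP-D3(BJ)/def2-SVP to PBE0-D3(BJ)/def2-SVP//B3LYP-D3(BJ)/def2-SVP moves the barrier, counted from the separated molecules, by 0.2 kcal/mol: the two values count as about the same.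

The path ends with a -64.0 kcal/mol reaction energy at ωB97M-V/def2-TZVP//B3LYP-D3(BJ)/def2-SVP in the gas phase, in electronic energy, between the minima at the two ends of the path. The geometries themselves yield a -62.6 kcal/mol reaction energy at B3LYP-D3(BJ)/def2-SVP in the gas phase, in electronic energy, between the minima at the two ends of the path. The two sides show a -70.3 kcal/mol reaction energy at ωB97M-V/def2-TZVP//B3LYP-D3(BJ)/def2-SVP in the gas phase, in electronic energy, between the separate, relaxed molecules of the two sides. The blind forecast of -64.0 kcal/mol for the reaction energy in electronic energy between the separate, relaxed molecules of the two sides at ωB97M-V/def2-TZVP//B3LYP-D3(BJ)/def2-SVP in the gas phase was 6.3 kcal/mol too high.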